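Two bonds have to be made in `C/[N+:3]([CH2-:5])=[CH:2]\[C:8](C)=O.C1CC1[C:6]#[CH:9]>>C[N:3]1[CH2:5][C:6](C2CC2)=[CH:9][C@@H:2]1[C:8](C)=O`: C2-C9 and C5-C6. None has to break as drawn. I commit to that list and read the atoms. In `[CH2-:5]/[N+:3](C)=[CH:2]/[C:8](C)=O` the nitrogen N3 carries a methyl group and the formal plus charge, C5 is a methylene end with the formal minus charge, and C2 bears one hydrogen and the carbonyl carbon C8. In `[CH:9]#[C:6]C1CC1` C9 is the terminal alkyne carbon, and C6 carries the cyclopropyl group. So C5 bonds to the substituted alkyne carbon and C2 to the terminal one. C9-C6 is drawn triple on the left and double on the right, and C2-N3 drops from double to single. The product `CC(=O)[C@H]1C=C(C2CC2)CN1C` holds a five-membered ring with one nitrogen in it.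

The step drawn here, read from left to right, is a 1,3-dipolar cycloaddition of an azomethine ylide to an alkyne.

Now I need a height for this step. I am working with one saddle point, and in it the C8 carbonyl group is s-cis to the reacting C2-N3 double bond. That saddle point and the minima on both sides were optimised at B3LYP-D3(BJ)/def2-SVP. Two further levels enter as single points on those same geometries. What does each of them do to the barrier? How high is the barrier at each level? I fix the convention before I touch a number: unless the sentence names something else, read every energy as electronic energy at B3LYP-D3(BJ)/def2-SVP in the gas phase and every barrier as measured from the separated molecules.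

I take the differences now, one level at a time. With B3LYP-D3(BJ)/def2-SVP as the reference, M06-2X/6-311+G(d,p)//B3LYP-D3(BJ)/def2-SVP gives a barrier, counted from the separated molecules, that is 2.2 kcal/mol higher, in electronic energy in the gas phase. I write the second one directly beneath it. With B3LYP-D3(BJ)/def2-SVP as the reference, ωB97X-D/6-311+G(d,p)//B3LYP-D3(BJ)/def2-SVP gives a barrier, counted from the separated molecules, that is 3.1 kcal/mol higher, in electronic energy in the gas phase. Those are only differences, and I still want the heights themselves, in the same order, with the reference level in front. One set of structures, the saddle point and the minima on both sides as optimised at B3LYP-D3(BJ)/def2-SVP, gives a barrier in electronic energy above the separated molecules in the gas phase of 3.4 kcal/mol at B3LYP-D3(BJ)/def2-SVP, 5.6 kcal/mol at M06-2X/6-311+G(d,p) and 6.5 kcal/mol at ωB97X-D/6-311+G(d,p).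

One question remains open: how much energy separates the two sides of the drawn step? I keep the same three levels in the same order. I begin with the reference, where the step carries a reaction energy of -70.3 kcal/mol in electronic energy between the separate, relaxed molecules of the two sides at B3LYP-D3(BJ)/def2-SVP in the gas phase. The next single point gives a reaction energy of -70.7 kcal/mol in electronic energy between the separate, relaxed molecules of the two sides at M06-2X/6-311+G(d,p)//B3LYP-D3(BJ)/def2-SVP in the gas phase. The remaining one completes my list with a reaction energy of -75.3 kcal/mol in electronic energy between the separate, relaxed molecules of the two sides at ωB97X-D/6-311+G(d,p)//B3LYP-D3(BJ)/def2-SVP in the gas phase.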